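Draw the two four-membered rings side by side: `O=C([C:6]1=[CH:5][CH2:4][CH2:3]1)C(F)(F)F` and `Fc1c(F)c(F)c([C:6]2=[CH:5][CH2:4][CH2:3]2)c(F)c1F`. Each is a cyclobutene with one group on the alkene carbon C6, and that group is all that differs: a trifluoroacetyl group in one member, a pentafluorophenyl ring in the other. In the ring, C3 and C4 are the two methylene carbons, C5 is the other alkene carbon, and C6 is joined to both C3 and C5. The bond that must break is C4-C3, between the two methylene carbons. C4-C5 rises to a double bond, C6-C3 rises to a double bond and C5-C6 drops to a single bond, and the ring opens to the diene `[CH2:4]=[CH:5][C:6](=[CH2:3])C(=O)C(F)(F)F` or `[CH2:4]=[CH:5][C:6](=[CH2:3])c1c(F)c(F)c(F)c(F)c1F`. The changed group thus stands next to C3, one end of the breaking bond, on a carbon whose two ring bonds both change.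

The forecaster expected the carbonyl of the trifluoroacetyl group to stay conjugated with the alkene and to take up electron density from the opening ring. The forecaster reasoned that the two ortho fluorines would twist the pentafluorophenyl ring away from the alkene and leave it a mostly inductive pull. The forecaster concluded that the trifluoroacetyl member would have the lower barrier and that a definite gap would separate the two.

Barriers are counted from the reactant at its lowest located minimum; unless something else is named they are given in electronic energy, in the gas phase, at ωB97M-V/def2-TZVP//B3LYP-D3(BJ)/def2-SVP. The blind forecast that the trifluoroacetyl member would have the lower barrier holds: the barrier in electronic energy above the reactant at its lowest located minimum at ωB97M-V/def2-TZVP//B3LYP-D3(BJ)/def2-SVP in the gas phase for the pentafluorophenyl member, 38.7 kcal/mol, is higher than that for the trifluoroacetyl member, 36.1 kcal/mol. As to the size of the gap, the blind forecast of 2.0 kcal/mol for the gap by which the trifluoroacetyl member would lie below the other, both barriers taken in electronic energy above the reactant at its lowest located minimum at ωB97M-V/def2-TZVP//B3LYP-D3(BJ)/def2-SVP in the gas phase, came out 0.6 kcal/mol too small, which counts as a hit. With the pentafluorophenyl ring in place of the trifluoroacetyl group on C6, the barrier in electronic energy above the reactant at its lowest located minimum at ωB97M-V/def2-TZVP//B3LYP-D3(BJ)/def2-SVP in the gas phase of the pentafluorophenyl member lies 2.6 kcal/mol above that of the trifluoroacetyl member.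

Now the transition states of the two members. The bond to look at is the one that breaks, C4-C3, with C4 as the end not joined to C6. By bond order is meant the Wiberg bond order in the IAO basis, by charge the IAO charge, at B3LYP-D3(BJ)/def2-SVP. The two members are about the same in the share of its change in bond order that C4-C3 has made and the charge on C4, all at the transition state. At C3, the end joined to C6, the charge on C3 at the transition state of the trifluoroacetyl member, -0.21 e, is more positive than that at the transition state of the pentafluorophenyl member, -0.24 e. Along the reaction path, the transition state is central in both members.

The open dienes come next: the reaction energy in electronic energy between the separate, relaxed molecules of the two sides at ωB97M-V/def2-TZVP//B3LYP-D3(BJ)/def2-SVP in the gas phase for the pentafluorophenyl member, -4.0 kcal/mol, is lower than that for the trifluoroacetyl member, -2.6 kcal/mol. One more pair of barriers closes the comparison: the barrier in electronic energy above the reactant at its lowest located minimum at B3LYP-D3(BJ)/def2-SVP in the gas phase for the pentafluorophenyl member, 36.9 kcal/mol, is higher than that for the trifluoroacetyl member, 34.1 kcal/mol.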